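`C[C:1]#[N+:7][CH2-:4].CCC/[CH:6]=[CH:8]\C`

C1, C4, C6 and C8 are the atoms to watch in `C[C:1]#[N+:7][CH2-:4]` and `CCC/[CH:6]=[CH:8]\C`: two new carbon-carbon bonds must join them, the double bond C8-C6 drops to a single bond, and the triple bond C1-N7 drops to a double bond. C1 and C4 are the two carbon ends of the nitrogen-containing molecule, with N7 between them. C6 bears the propyl chain and C8 a methyl group. Those two alkene carbons are different, and that has to be faced at once: which end goes to which?

There are two answers, and the drawing alone picks neither. Path 1 pairs C1 with C8 and C4 with C6: `C[C:1]#[N+:7][CH2-:4].CCC/[CH:6]=[CH:8]\C>>CCC[C@H:6]1[CH2:4][N:7]=[C:1](C)[C@H:8]1C`. Path 2 pairs C1 with C6 and C4 with C8: `C[C:1]#[N+:7][CH2-:4].CCC/[CH:6]=[CH:8]\C>>CCC[C@H:6]1[C:1](C)=[N:7][CH2:4][C@H:8]1C`. Each product as drawn holds a five-membered ring with one nitrogen atom in it. They differ in one neighbour of the propyl-bearing carbon: in `CCC[C@H]1CN=C(C)[C@H]1C` that carbon is bonded to the ring methylene, and in `CCC[C@H]1C(C)=NC[C@H]1C` to the ring carbon that is double-bonded to nitrogen.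

A sceptic leaves the energies aside for now and writes down what is open. How far apart are the reacting atoms at each transition state? How much of each new bond exists there? How high is each barrier? Can the two paths be told apart at all? And do the two new bonds within one path differ?

Begin with path 1, and with plain distances. The optimised structure has 2.40 Å for C1-C8 and 2.54 Å for C4-C6 at the transition state of path 1. A distance is one thing and the amount of bond present is another, and the second needs a measure of its own. By bond order is meant the Wiberg bond order in the IAO basis, at B3LYP-D3(BJ)/def2-SVP. On that measure, C1-C8 has covered 24% of the way to its product bond order at the transition state of path 1, and C4-C6 has covered 24% of the way to its product bond order. The turn to path 2 brings the same two questions, with the other pairing of atoms. Here the calculation finds 2.41 Å for C1-C6 and 2.51 Å for C4-C8 at the transition state of path 2. How much bond stands behind those distances? C1-C6 has covered 24% of the way to its product bond order, and C4-C8 has covered 24% of the way to its product bond order.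

Where along the way do these saddle points stand? The transition state is early in both paths. That locates them, and the height still has to be asked for. Here the level is ωB97M-V/def2-TZVP//B3LYP-D3(BJ)/def2-SVP in the gas phase, energies are told in electronic energy and a barrier is measured from the separated molecules, save where something else is named. Both paths start from the same two molecules, and their heights can be read side by side: the barrier in electronic energy above the separated molecules at ωB97M-V/def2-TZVP//B3LYP-D3(BJ)/def2-SVP in the gas phase on path 2, 8.8 kcal/mol, and that on path 1, 8.9 kcal/mol, are about the same. Can a gap of that kind separate them? The barrier in electronic energy above the separated molecules at ωB97M-V/def2-TZVP//B3LYP-D3(BJ)/def2-SVP in the gas phase of path 1 and that of path 2 lie 0.1 kcal/mol apart, which counts as about the same. On the fork itself, path 2 and path 1 lie too close to name a winner.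

The sceptic still asks whether the transition states differ anywhere. Take the two forming distances within path 1: C1-C8 at the transition state of path 1, 2.40 Å, is shorter than C4-C6, 2.54 Å. Does a gap in distance mean a gap in progress? At the transition state of path 1, C1-C8 and C4-C6 are about equally far along. Path 2 gets both checks too: C4-C8 at the transition state of path 2, 2.51 Å, is longer than C1-C6, 2.41 Å, and C1-C6 and C4-C8 are about equally far along at the transition state of path 2.

The other end of the reaction remains: do the two ring products sit apart in energy? The reaction energy in electronic energy between the separate, relaxed molecules of the two sides at ωB97M-V/def2-TZVP//B3LYP-D3(BJ)/def2-SVP in the gas phase on path 2, -77.4 kcal/mol, and that on path 1, -77.2 kcal/mol, are about the same. Last, are the two barriers close also when the energy comes from the method behind the geometries? The barrier in electronic energy above the separated molecules at B3LYP-D3(BJ)/def2-SVP in the gas phase on path 2, 6.0 kcal/mol, and that on path 1, 6.3 kcal/mol, are about the same.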